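What is the barrier of this step, how does it depend on the calculation, and what allowance does a next step of its class need? In the alkyne `N#C[C:4]#[CH:1]`, C4 carries the cyano group and C1 carries one hydrogen. In the sulfenic acid `C[S:2][OH:9]`, S2 carries a methyl group and is bonded to O9, which carries H9. The product as drawn is `C[S@@:2](/[CH:1]=[CH:4]/C#N)=[O:9]`. The step drawn here, read from left to right, is a syn addition of a sulfenic acid to an alkyne over five centres, giving the vinyl sulfoxide. Three drawn bonds change between these atoms: O9-H9 breaks, C4-H9 forms and C1-S2 forms. C4-C1, a triple bond in the alkyne, is a double bond in the product. C1 now bears S2 and its hydrogen, and C4 bears the cyano group and the former H9, with S2 and the cyano group on opposite sides of that double bond. S2 bears the methyl group, C1 and a double bond to O9. Gas phase, electronic energies, barriers from the separated molecules; the geometries come from B3LYP-D3(BJ)/def2-SVP. This step's barrier is 4.6 kcal/mol at B3LYP-D3(BJ)/def2-SVP and 5.5 kcal/mol at B3LYP-D3(BJ)/def2-TZVP: it moves by +0.9 kcal/mol. Computed alike, 338 steps of its class show a median move of +1.7 kcal/mol; the middle eight tenths reach from +1.2 kcal/mol to +2.8 kcal/mol: this step lies under the lower end of that span. The barrier at B3LYP-D3(BJ)/def2-TZVP of a next step computed alike is estimated by its barrier at B3LYP-D3(BJ)/def2-SVP with the class's median added, give or take 1.1 kcal/mol: no fewer than eight of ten counted steps lay within the allowance. Left as they are, this step's two barriers are 0.9 kcal/mol apart; the median puts the sum at 6.3 kcal/mol, a distance of 0.8 kcal/mol: within the allowance; the allowance is the longer of the span's two sides from the median, so a step beyond the end nearer the median can still lie within the allowance. The 338 steps counted include this step.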